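`c1ccc([N+:9](=[CH2:7])[O-:1])cc1.O=[N+]([O-])[CH:5]=[CH2:4]>>O=[N+]([O-])[C@@H:5]1[O:1][N:9](c2ccccc2)[CH2:7][CH2:4]1`

`c1ccc([N+:9](=[CH2:7])[O-:1])cc1.O=C[CH:5]=[CH2:4]>>O=C[C@@H:5]1[O:1][N:9](c2ccccc2)[CH2:7][CH2:4]1`

As drawn, from left to right, either reaction is a 1,3-dipolar cycloaddition of a nitrone to an alkene.

Both reactions start from one and the same nitrone: N9 carries a phenyl ring, the oxygen O1 and a double bond to the methylene carbon C7, with a formal plus charge on N9 and a formal minus charge on O1. Its partner in both is a two-carbon alkene, with a plain methylene end C4 double-bonded to C5, and C5 bears one hydrogen and one further group. The same two bonds form in both reactions: C7-C4 joins the two carbon ends, and O1-C5 joins the nitrone oxygen to the substituted alkene carbon. C7-N9 drops to a single bond, and C4-C5 drops to a single bond. The formal charges on N9 and O1 are gone in the products. The one group that is changed stands on C5: the nitro member has a nitro group there, the formyl member a formyl group. In both members this group sits directly on an atom that takes on a new bond. Each product is a saturated ring of five atoms, running O1, N9, C7, C4, C5 and back to O1, with the phenyl ring on N9 and the nitro or formyl group still on C5.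

The geometries come from B3LYP-D3(BJ)/def2-SVP for both levels; no lower barrier is named where the two lie within 1.0 kcal/mol; a barrier means, for both members, the height above the separated molecules; the kind of energy and the medium stay the same throughout: electronic energy, in the gas phase.

The nitro member's barrier stands at 3.4 kcal/mol and the formyl member's at 5.0 kcal/mol at M06-2X/def2-TZVP; between the two lies a gap of 1.6 kcal/mol, the nitro member being the lower.

At ωB97M-V/def2-TZVP the calculation gives 3.3 kcal/mol for the nitro member and 4.8 kcal/mol for the formyl member: the nitro member has the lower one, by 1.5 kcal/mol.

Going from M06-2X/def2-TZVP to ωB97M-V/def2-TZVP, the barrier of the nitro member moves by -0.1 kcal/mol, that of the formyl member by -0.2 kcal/mol; the formyl member's barrier less the nitro member's makes a gap of +1.6 kcal/mol before the change and of +1.5 kcal/mol after, a move of 0.1 kcal/mol.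

For the 268 pairs counted in this class, which 330 reactions make up, a gap moves by 0.2 kcal/mol in the median where a barrier moves by 0.7 kcal/mol (sizes alone), and by 0.5 kcal/mol or less in eight pairs of ten; the order that is called at M06-2X/def2-TZVP, in 170 pairs, stands at ωB97M-V/def2-TZVP in 159, is turned round in none and is too close to call in 11; this pair is one of those counted.

Turning to a further pair of the class, take the gap at M06-2X/def2-TZVP as the estimate of the gap at ωB97M-V/def2-TZVP, usually to within 0.5 kcal/mol; against a gap's 0.2 kcal/mol, a barrier's own median move is 0.7 kcal/mol: twice as much or more; the 0.5 kcal/mol comes from the spread of the gaps' moves and holds nothing of the error of either level.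

The gap of this pair moves by 0.1 kcal/mol, which lies within the 0.5 kcal/mol of eight in ten; the pair's order holds: the nitro member has the lower barrier at M06-2X/def2-TZVP and at ωB97M-V/def2-TZVP.

How often such an estimate holds was counted on some computed cases of the class; for further cases it may hold less often.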